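In `O=C1CC[N+:1](=[CH2:7])[N-:2]1` the methylene carbon C7 is doubly bonded to N1, which carries the formal positive charge, and N1 is bonded to N2, which carries the formal negative charge. Both nitrogens belong to a five-membered ring, where N2 stands directly beside the carbonyl carbon and N1 is bound to a ring methylene. C7 and N2 are the two ends of the dipole, and N1 is its middle atom. In the trans alkene `C/[CH:4]=[CH:6]/CO`, C4 carries a methyl group and C6 a hydroxymethyl group. Two new bonds must form, one at each end of the dipole, while C7-N1 drops to a single bond and so does C4-C6.

The fork lies in which alkene carbon goes to which end. In `O=C1CC[N+:1](=[CH2:7])[N-:2]1.C/[CH:4]=[CH:6]/CO>>C[C@@H:4]1[CH2:7][N:1]2CCC(=O)[N:2]2[C@H:6]1CO`, C7-C4 and N2-C6 form, and the hydroxymethyl-bearing carbon ends up on the nitrogen beside the carbonyl group. In `O=C1CC[N+:1](=[CH2:7])[N-:2]1.C/[CH:4]=[CH:6]/CO>>C[C@@H:4]1[N:2]2C(=O)CC[N:1]2[CH2:7][C@H:6]1CO`, C7-C6 and N2-C4 form, and the methyl-bearing carbon ends up there. Each connection comes in an endo and an exo form. Four paths start from the same two molecules: the endo and exo methyl-bearing carbon at carbon paths, where C4 bonds to C7, and the endo and exo methyl-bearing carbon at nitrogen paths, where C4 bonds to N2. The first two end in the same drawn product, `C[C@@H]1CN2CCC(=O)N2[C@H]1CO`; the other two end in `C[C@H]1[C@H](CO)CN2CCC(=O)N12` and `C[C@@H]1[C@@H](CO)CN2CCC(=O)N12`. These last two are mirror images, and the hand drawn is arbitrary, since each path gives both enantiomers of its product.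

From the structures the forecaster reasoned that the hydroxyl group would be decisive. Once bonded to N2, C6 should bring its hydroxymethyl group to the carbonyl oxygen, and that contact should lower the barrier. The forecaster expected that the endo path of this pair would make the closest contact. The exo path of this pair should lose part of it. With C4 on N2 the hydroxymethyl group would stand far from the carbonyl group, and no such help should arise. The methyl group of the endo path in that pair should meet the ring methylenes with nothing to make up for it. The forecaster expected that the exo path of that pair would come third and that the endo path would come last.

The setting, unless another is named: electronic energy, ωB97M-V/def2-TZVP//B3LYP-D3(BJ)/def2-SVP, the gas phase, with a barrier measured from the separated molecules. As to the ordering of the four paths, the blind forecast that the barriers would rise in the order the endo methyl-bearing carbon at carbon path, the exo methyl-bearing carbon at carbon path, the exo methyl-bearing carbon at nitrogen path and the endo methyl-bearing carbon at nitrogen path holds as far as the calculation tells them apart: in rising order of the barrier in electronic energy above the separated molecules at ωB97M-V/def2-TZVP//B3LYP-D3(BJ)/def2-SVP in the gas phase: the endo methyl-bearing carbon at carbon path, 6.3 kcal/mol; the exo methyl-bearing carbon at nitrogen path, 8.4 kcal/mol, and the exo methyl-bearing carbon at carbon path, 9.2 kcal/mol, about the same; the endo methyl-bearing carbon at nitrogen path, 11.2 kcal/mol.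

The endo methyl-bearing carbon at carbon path is favoured over the exo methyl-bearing carbon at nitrogen path, of the paths computed. For those two paths, the barrier in electronic energy above the separated molecules at ωB97M-V/def2-TZVP//B3LYP-D3(BJ)/def2-SVP in the gas phase of the endo methyl-bearing carbon at carbon path lies 2.1 kcal/mol below that of the exo methyl-bearing carbon at nitrogen path. Between the two paths with C4 on C7, the barrier in electronic energy above the separated molecules at ωB97M-V/def2-TZVP//B3LYP-D3(BJ)/def2-SVP in the gas phase of the endo methyl-bearing carbon at carbon path lies 2.9 kcal/mol below that of the exo methyl-bearing carbon at carbon path. Between the two endo paths, the barrier in electronic energy above the separated molecules at ωB97M-V/def2-TZVP//B3LYP-D3(BJ)/def2-SVP in the gas phase of the endo methyl-bearing carbon at carbon path lies 4.9 kcal/mol below that of the endo methyl-bearing carbon at nitrogen path.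

Next come the transition states themselves. The charges are IAO charges and the bond orders are of Wiberg's kind, in the IAO basis, at B3LYP-D3(BJ)/def2-SVP. The transition state is early in all four paths.

The two new bonds can be followed path by path. C7-C4 has made 40% of its change in bond order at the transition state of the endo methyl-bearing carbon at carbon path, and N2-C6 has made 26% of its change in bond order. For the exo partner of that path, C7-C4 has made 41% of its change in bond order at the transition state of the exo methyl-bearing carbon at carbon path, and N2-C6 has made 25% of its change in bond order. Among the paths joining C6 to C7, C7-C6 has made 43% of its change in bond order at the transition state of the endo methyl-bearing carbon at nitrogen path, and N2-C4 has made 28% of its change in bond order. In the exo counterpart, C7-C6 has made 41% of its change in bond order at the transition state of the exo methyl-bearing carbon at nitrogen path, and N2-C4 has made 31% of its change in bond order.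

The alkene carbons can be set side by side through their charges. The calculation has C4 with a charge of -0.16 e at the transition state of the endo methyl-bearing carbon at carbon path and C6 with a charge of -0.09 e. The exo path with the same connection shows C4 with a charge of -0.16 e at the transition state of the exo methyl-bearing carbon at carbon path and C6 with a charge of -0.08 e. The endo path joining C6 to C7 shows C6 with a charge of -0.19 e at the transition state of the endo methyl-bearing carbon at nitrogen path and C4 with a charge of -0.08 e. Its exo counterpart shows C6 with a charge of -0.20 e at the transition state of the exo methyl-bearing carbon at nitrogen path and C4 with a charge of -0.06 e.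

The level used for the geometries gives its own barriers. The two paths joining C4 to C7 come to a 0.2 kcal/mol barrier in electronic energy above the separated molecules at B3LYP-D3(BJ)/def2-SVP in the gas phase on the endo methyl-bearing carbon at carbon path and a 2.8 kcal/mol barrier in electronic energy above the separated molecules at B3LYP-D3(BJ)/def2-SVP in the gas phase on the exo methyl-bearing carbon at carbon path. The two joining C6 to C7 come to a 5.2 kcal/mol barrier in electronic energy above the separated molecules at B3LYP-D3(BJ)/def2-SVP in the gas phase on the endo methyl-bearing carbon at nitrogen path and a 3.2 kcal/mol barrier in electronic energy above the separated molecules at B3LYP-D3(BJ)/def2-SVP in the gas phase on the exo methyl-bearing carbon at nitrogen path.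

The products stand at the other end of each profile. In rising order of the reaction energy in electronic energy between the separate, relaxed molecules of the two sides at ωB97M-V/def2-TZVP//B3LYP-D3(BJ)/def2-SVP in the gas phase: the endo methyl-bearing carbon at carbon path, -51.0 kcal/mol, and the exo methyl-bearing carbon at carbon path, -51.0 kcal/mol, about the same; the endo methyl-bearing carbon at nitrogen path, -48.6 kcal/mol; the exo methyl-bearing carbon at nitrogen path, -46.4 kcal/mol. The last two paths give the same racemic product, so the gap between their reaction energies can only come from the conformers computed. Does the reaction energy go along with the barrier here?

Among the four paths, in three of the four pairs that differ in both, the lower barrier in electronic energy above the separated molecules at ωB97M-V/def2-TZVP//B3LYP-D3(BJ)/def2-SVP in the gas phase goes with the lower reaction energy between the separate, relaxed molecules of the two sides, in the other one with the higher; in one further pair the barrier differs though the reaction energy does not.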